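The forecaster could see two drawn reactants, `O[C:9](=[O:7])[OH:10]` and `C[CH2:6][C:4](O)=[O:3]`, and two drawn products, `[H]/[O+]=[C-:4]/[OH:3]` and `C[CH2:6][O:7][C:9](O)=[O:10]`. It was also told which bonds change. It could see no geometry of the saddle point and no energy.

What do the drawings themselves say? Between reactants and products, C6-O7 forms and O3-H10 forms, while C6-C4 breaks and O10-H10 breaks. The methylene carbon C6 is bonded to the carboxyl carbon C4 on the reactant side and to O7 on the product side. H10 sits on O10 on one side and on O3 on the other. In the product that holds C4, this carbon is drawn with two oxygen neighbours and nothing else. At the saddle point the reacting atoms form a ring of seven atoms.

How high did the forecaster think the barrier would be? The forecaster reasoned that a strong and unpolarised carbon-carbon bond has to be given up. It reasoned that the handing over of the ethyl group to an oxygen would have poor orbital overlap. The forecaster thought that the move of H10 between the two oxygens should help somewhat, but that this could not pay for the broken carbon-carbon bond and the divalent carbon. On that reasoning it expected a very high barrier.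

What look did it give the transition state? The forecaster judged the product side to be costly because of its divalent carbon, and it concluded that the transition state should be late. It expected C6-C4 to be well stretched there. It expected C6-O7 to be fairly well formed, with the ethyl group largely committed to the oxygen.

The RGD1 data set gives the saddle point and the energies: electronic energies at B3LYP-D3/TZVP in the gas phase, each side as the set optimised it, each molecule on its own. Ours, on the set's geometries, are the bond orders (Wiberg, IAO basis) and the IAO charges, at B3LYP-D3(BJ)/def2-SVP. The set assigned the saddle point to this reaction with a trained classifier, and it reports no path followed from it at a DFT level.

Where does the ethyl carbon stand with respect to the oxygen that receives it? The optimised saddle point has a C6-O7 distance of 2.19 Å at the transition state. The forecast of 1.90 Å for C6-O7 is 0.29 Å shorter than the calculated value.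

And the bond that C6 gives up? Here the structure shows a C6-C4 distance of 2.61 Å. On this second length, the forecast of 2.20 Å for C6-C4 is 0.41 Å shorter than the calculated value.

What do the bond orders add for these two contacts? They come out as a bond order of 0.30 for C6-O7 and a bond order of 0.33 for C6-C4.

How far has each of the four bonds come? For the two bonds of C6: C6-O7 has made 33% of its change in bond order, and C6-C4 has made 66% of its change in bond order. For the two bonds of H10: O3-H10 has made 67% of its change in bond order, and O10-H10 has made 64% of its change in bond order. The four forming and breaking bonds have made 58% of their change in bond order on average. The blind forecast that the transition state would be late does not hold: the transition state is central.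

What separates the two sides in energy? The calculation finds a reaction energy of 53.6 kcal/mol. For the way back there is a reverse barrier of 30.6 kcal/mol above the separate products.

How high is the climb in the forward direction? The saddle point stands at a barrier of 84.2 kcal/mol above the separate reactants. The blind forecast of 72.0 kcal/mol for the barrier lies 12.2 kcal/mol under the calculated value.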